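`CC(=O)N(C)[CH2:4][C:6](=[O:2])[N-:1][Br:7]`

A: C4-N1 has to form, and C4-C6 and N1-Br7 have to break: `CC(=O)N(C)[CH2:4][C:6](=[O:2])[N-:1][Br:7]>>CC(=O)N(C)[CH2:4][N:1]=[C:6]=[O:2].[Br-:7]`. The step drawn here, read from left to right, is a Hofmann rearrangement of an N-haloamide anion to an isocyanate and a halide ion.
B: Take the left side. What is bonded to what?
A: The reactant is `CC(=O)N(C)[CH2:4][C:6](=[O:2])[N-:1][Br:7]`. N1 carries the formal negative charge and is bonded to C6 and to Br7. C6 carries O2 as a carbonyl oxygen and is bonded to C4. C4 is a methylene group on an amide nitrogen that also bears a methyl group and an acetyl group.
B: And the right side?
A: The products are `CC(=O)N(C)[CH2:4][N:1]=[C:6]=[O:2]` and `[Br-:7]`. There C4 is bonded to N1, N1 is bonded to C6, and C6 is bonded to O2, with double bonds drawn on both sides of C6. Br7 stands alone as a negative ion. The acetyl group and the methyl group are drawn alike on both sides of the arrow.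
B: So C4 swaps C6 for N1, and Br7 is lost from N1. Let us follow the path.
A: Energies are given in electronic energy at B3LYP-D3(BJ)/ma-def2-SVP (with p functions on hydrogen) in a conductor-like polarizable continuum model of water, unless something else is named, and a barrier is counted from the minimum at the reactant end of the path; the geometries were optimised in that medium too. Charges are IAO charges and bond orders are Wiberg bond orders in the IAO basis.
B: Where do C4, C6, N1 and Br7 stand at the opening point?
A: 2% into the stretch of the path in which the bonds change, the electronic energy at B3LYP-D3(BJ)/ma-def2-SVP (with p functions on hydrogen) in a conductor-like polarizable continuum model of water stands at 5.6 kcal/mol above the minimum at the reactant end of the path; C4-N1 is 2.35 Å long (bond order 0.04), C4-C6 is 1.59 Å long (0.86), N1-Br7 is 2.15 Å long (0.82).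
B: How high is the top of the climb?
A: The calculation finds a barrier of 13.8 kcal/mol in electronic energy above the minimum at the reactant end of the path at B3LYP-D3(BJ)/ma-def2-SVP (with p functions on hydrogen) in a conductor-like polarizable continuum model of water. Alongside it stands a barrier of 19.2 kcal/mol in electronic energy above the minimum at the reactant end of the path at ωB97M-V/def2-TZVP//B3LYP-D3(BJ)/ma-def2-SVP (with p functions on hydrogen) in a conductor-like polarizable continuum model of water.
B: Where does the transition state lie?
A: The transition state comes at 36% of the stretch of the path in which the bonds change. Judged by how far the bond changes have come at the transition state, 41% on average (under 40% early, over 60% late), the transition state is central; the per cent of the stretch says where it lies on the way, which is another measure.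
B: Which bond has come furthest at the transition state?
A: N1-Br7 is further along than C4-C6 at the transition state. At the transition state, C4-N1 is less advanced than C4-C6.
B: Now look at C4 and Br7 again. How do C4-N1, C4-C6 and N1-Br7 stand further along?
A: 51% into the stretch of the path in which the bonds change, the electronic energy at B3LYP-D3(BJ)/ma-def2-SVP (with p functions on hydrogen) in a conductor-like polarizable continuum model of water stands at 8.8 kcal/mol above the minimum at the reactant end of the path; C4-N1 is 2.12 Å long (bond order 0.33), C4-C6 is 1.98 Å long (0.28), N1-Br7 is 2.70 Å long (0.09). The point at 51% of that stretch is not the path's end: its energy stands 50.8 kcal/mol above the minimum at the product end of the path. The step carries a reaction energy of -42.0 kcal/mol in electronic energy between the minima at the two ends of the path at B3LYP-D3(BJ)/ma-def2-SVP (with p functions on hydrogen) in a conductor-like polarizable continuum model of water.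
B: Do the bonds change together or one after the other?
A: Along the path C4-N1 lags behind N1-Br7, and along the path C4-N1 lags behind C4-C6. The path has a single stage.
B: At what points along the stretch is each bond half changed?
A: N1-Br7 is half changed at 30% of the stretch of the path in which the bonds change; C4-C6 is half changed at 40% of that stretch; C4-N1 is half changed at 67% of that stretch.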